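I begin with what the forecaster could see. It had the structures, the bonds that change, the level and the medium. It had no number from the calculation. I keep to those limits for now.

As drawn, from left to right, this step is a [2+2] cycloaddition of two ketenes to a 4-alkylidene beta-lactone (the diketene type).

Partner A is `CC(Cl)=[C:4]=[O:7]`, which bears C4 and O7, and partner B is `CO[C:6](C)=[C:9]=O`, which bears C6 and C9.

I read the drawings next. C6 bears a methoxy group and a methyl group. C4 is joined to O7 and to a carbon that bears chlorine and a methyl group. Two bonds form: C6-C4 and C9-O7. C6-C9 drops to a single bond. C4-O7 drops to a single bond. The drawn product holds a four-membered ring. That much is plain from the structures.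

Now the forecaster's reasoning. The forecaster reasoned that the methoxy oxygen would push electron density toward C6. It concluded that C6 should be a good nucleophile, but its reason was mistaken: a methoxy group enriches the far carbon of a double bond, and C6 is nucleophilic through the ketene's own polarity. The forecaster thought the chlorine would pull density and make C4 more electrophilic. It inferred that charge should pass from C6 to C4. The forecaster judged the C9-O7 bond to be a consequence of that flow and no driver. It expected C6-C4 to be well advanced at the transition state and C9-O7 to remain long.

The barrier came next in its thinking. The forecaster argued that two closed-shell partners would have to be forced together against their repulsion. It thought the donor-acceptor match should lower that barrier against the parent case. The position of the saddle point was its last question. The forecaster assumed a strongly exothermic step. It reasoned that one partly formed bond and one largely unformed bond should balance to a central transition state.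

I leave the forecast there and open the calculation. The saddle point has a single imaginary frequency of 391i cm-1. The path runs in one stage.

I take C6-C4 now. The optimised structure has C6-C4 measuring 1.97 Å at the transition state. The forecast of 2.15 Å for C6-C4 was 0.18 Å too long. The path closes with C6-C4 measuring 1.52 Å at the product end of the path.

Now C9-O7. This contact comes out with C9-O7 measuring 2.38 Å at the transition state. The forecast of 2.45 Å for C9-O7 was 0.07 Å too long, which counts as a hit. The finished ring has C9-O7 measuring 1.39 Å at the product end of the path.

Distances alone leave my picture thin. I turn to the bonding: the bond orders are of Wiberg's kind, in the IAO basis and the charges are IAO charges, at B3LYP-D3(BJ)/def2-SVP. The forming bonds show a bond order of 0.41 for C6-C4 at the transition state and a bond order of 0.12 for C9-O7. The partners' own double bonds show a bond order of 1.23 for C6-C9 and a bond order of 1.60 for C4-O7.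

I put those onto a scale from start to finish. C6-C4 has made 43% of its change in bond order. C9-O7 has made 12% of its change in bond order. On average the two forming bonds stand at 27% of their change in bond order. The blind forecast that the transition state would be central does not hold: the saddle point is early.

The sequence comes next. Along the path C9-O7 lags behind C6-C4. The imaginary mode speaks to the same pair: of the stretching of the two forming bonds in the imaginary mode, C6-C4 makes up 68%. I also note a synchronicity of 0.42 at the transition state.

Where does the charge go? Partner B has given up 0.36 e of charge at the transition state. Partner A has taken up 0.36 e of charge at the transition state.

Now the height of the climb. Barriers are counted from the complex of the two partners; unless something else is named they are given in electronic energy, in the gas phase, at ωB97M-V/def2-TZVP//B3LYP-D3(BJ)/def2-SVP. I look at the frontier orbitals. Here the gap from the HOMO of partner B to the LUMO of partner A at B3LYP-D3(BJ)/def2-SVP, 4.0 eV, is smaller than the gap from the HOMO of partner A to the LUMO of partner B at B3LYP-D3(BJ)/def2-SVP, 4.9 eV.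

I ask what the climb costs each partner: the electronic distortion energy of partner B at B3LYP-D3(BJ)/def2-SVP in the gas phase, 12.2 kcal/mol, is smaller than that of partner A, 18.5 kcal/mol. Against that stands an electronic interaction energy of -20.0 kcal/mol between the two distorted partners at the transition state at B3LYP-D3(BJ)/def2-SVP in the gas phase.

I want the overall balance of the step too. The calculation gives a reaction energy in electronic energy between the minima at the two ends of the path at ωB97M-V/def2-TZVP//B3LYP-D3(BJ)/def2-SVP in the gas phase that comes to -41.5 kcal/mol.

Only the barrier itself remains. Keeping the structures of the saddle point and of the minima on both sides as B3LYP-D3(BJ)/def2-SVP gave them, the barrier in electronic energy above the complex of the two partners in the gas phase is 17.0 kcal/mol at B3LYP-D3(BJ)/def2-SVP, 18.2 kcal/mol at M06-2X/def2-TZVP, 19.1 kcal/mol at ωB97X-D/6-311+G(d,p), 19.5 kcal/mol at ωB97X-D/def2-TZVP and 17.6 kcal/mol at ωB97M-V/def2-TZVP. The blind forecast of 23.0 kcal/mol for the barrier in electronic energy above the complex of the two partners at ωB97M-V/def2-TZVP//B3LYP-D3(BJ)/def2-SVP in the gas phase was 5.4 kcal/mol too high.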